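What could the forecaster see? It had the structures, the bonds that change and the setting of the calculation; it had no number of any kind. The reaction as drawn is `s1c([CH:9]=[O:8])c(-c2ccncc2)nc1Nc1cc(C)ccc1.C1CC[N:1]([C@@H]1[C:7](=O)[OH:6])[C:11]1=[CH:3]CCCC1>>[O-:6][C:7]([C@@H]1CCC/[N+:1]1=[C:11]1\[C@H:3]([C@@H:9]([OH:8])c2sc(nc2-c2ccncc2)Nc2cc(ccc2)C)CCCC1)=O`. In kind, the step is an addition of a proline enamine to an aldehyde. In the drawing, C9-C3 and O8-H6 form while H6-O6 breaks. C9-O8 becomes a single bond, C11-C3 becomes a single bond and N1-C11 rises to a double bond. The product carries a positive charge on N1 and a negative charge on O6.

What can be argued from that alone? The forecaster pictured one cyclic transition state, with C3 attacking C9 while H6 moved from O6 to O8. It reasoned that charge separation would be costly unless the proton transfer accompanied it. The acid should therefore be well engaged at the transition state. The forecaster expected the proton to be roughly shared, because the alkoxide that would otherwise form should be far more basic than the carboxylate. H6-O6 should accordingly be clearly stretched. The forecaster judged the aldehyde on its thiazole ring to be a good electrophile, probably mistakenly, since the arylamino group donates into the carbonyl through that ring and tends to deactivate it. On the forecaster's premise, an activated aldehyde should make the transition state somewhat early, and the need to stabilise charge should keep it from being very early. The forecaster expected C9-C3 to be fairly advanced but still long. It reasoned that the acid's contact with the carbonyl would have to be reorganised and that the enamine would have to twist into alignment, and it expected concerted protonation to lower that cost substantially.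

A sceptic wants each of these claims checked against a number, and the height of the barrier comes up for checking at once. Structures and energies were taken from the neural network potential OrbMol v2. Throughout, barriers start from the two partners' complex, in gas-phase electronic energy, except where stated. How high is the climb, then? The calculation finds a 14.5 kcal/mol barrier. The blind forecast of 12.0 kcal/mol for the barrier lies 2.5 kcal/mol under the calculated value. How far apart do the two sides lie in energy? Between them stands a 0.3 kcal/mol reaction energy between the minima at either end. The path was followed from one starting conformer.

Next, what has to be known about the new carbon-carbon bond? Its length at the saddle point is the measure needed, and the optimised structure shows C9-C3 at 1.97 Å at the saddle point. The guess of 2.00 Å for C9-C3 is 0.03 Å longer than the calculated value. Beside it stands a C9-C3 distance of 1.57 Å at the product end of the path.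

Lengths alone leave the neighbouring bonds unexamined, and another measure is needed for them. Here, GFN2-xTB supplied the Wiberg bond orders. The saddle point shows C9-C3 with a bond order of 0.44 in the transition state. Around the enamine it has C11-C3 with a bond order of 1.31 and N1-C11 with a bond order of 1.39. At the aldehyde and the acid group stand C9-O8 with a bond order of 1.39 and O6-C7 with a bond order of 1.25. For the proton, the two bonds to H6 come in at O8-H6 with a bond order of 0.19 and H6-O6 with a bond order of 0.65.

Where, then, is the proton? On the receiving side, the saddle point has O8-H6 of length 1.44 Å at the transition state, and beside it stands an O8-H6 distance of 1.00 Å at the path's end. One question remains, the giving side. The acid shows H6-O6 measuring 0.98 Å at the reactant end, and the saddle point shows an H6-O6 distance of 1.05 Å at the saddle point. The forecast of 1.20 Å for H6-O6 is 0.15 Å longer than the calculated value. By both length and bond order, the proton is less evenly shared at the saddle point than the forecaster expected, staying closer to O6. The potential imitates ωB97M-V with def2-TZVPD. The energy of the saddle point was lowered by three tenths of a kcal/mol, to match DFT on similar steps.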